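`[H]/[O+:2]=[C-:6]/[CH:9](O)/[C:3](N)=C\C`

A: Start with the bonds. C6-C3 forms and C3-C9 breaks. The reactant is `[H]/[O+:2]=[C-:6]/[CH:9](O)/[C:3](N)=C\C` and the product is `C/C=[C:3](N)\[C:6]([OH:2])=[CH:9]\O`.

B: Read that out for me in groups. What sits on C3?

A: C3 carries the amino group and the propenyl double bond. In the reactant it is bonded to C9, the carbon that bears a hydroxyl group and one hydrogen. C9 is bonded to C6, which is drawn with a formal negative charge beside the positively charged, protonated O2. So the whole aminoalkenyl group moves from C9 to the neighbouring carbon C6.

B: And the bonds around it?

A: C6-O2 drops to a single bond, leaving a plain hydroxyl group on C6. C6-C9 rises to a double bond. The formal charges are gone in the product, which is drawn as a diene with two hydroxyl groups.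

B: A shift between neighbours. Which atoms make up the ring at the saddle point?

A: C3, C6 and C9, a ring of three reacting atoms at the saddle point.

B: Then the open questions. How high is the climb to that saddle point, and how does the number move when the level changes?

A: The convention comes before any number: barriers are counted from the minimum at the reactant end of the path; unless something else is named they are given in electronic energy, in the gas phase, at B3LYP-D3(BJ)/def2-SVP. The geometries come from that level, and every other level is a single point on them. For the climb the calculation gives a barrier of 13.8 kcal/mol in electronic energy above the minimum at the reactant end of the path at B3LYP-D3(BJ)/def2-SVP in the gas phase.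

B: And across the whole step?

A: The calculation gives a -51.8 kcal/mol reaction energy in electronic energy between the minima at the two ends of the path at B3LYP-D3(BJ)/def2-SVP in the gas phase.

B: Now the other levels, one name after another. Take the one that differs only by the dispersion term.

A: There the calculation gives a barrier of 13.7 kcal/mol in electronic energy above the minimum at the reactant end of the path at B3LYP/def2-SVP//B3LYP-D3(BJ)/def2-SVP in the gas phase. As for the shift, going from B3LYP-D3(BJ)/def2-SVP to B3LYP/def2-SVP//B3LYP-D3(BJ)/def2-SVP, in electronic energy in the gas phase, moves the barrier, counted from the minimum at the reactant end of the path, by 0.1 kcal/mol, which counts as about the same. The reaction energy comes out as a -52.0 kcal/mol reaction energy in electronic energy between the minima at the two ends of the path at B3LYP/def2-SVP//B3LYP-D3(BJ)/def2-SVP in the gas phase.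

B: Next level.

A: The calculation gives a barrier of 14.2 kcal/mol in electronic energy above the minimum at the reactant end of the path at M06-2X/def2-TZVP//B3LYP-D3(BJ)/def2-SVP in the gas phase. Here going from B3LYP-D3(BJ)/def2-SVP to M06-2X/def2-TZVP//B3LYP-D3(BJ)/def2-SVP, in electronic energy in the gas phase, moves the barrier, counted from the minimum at the reactant end of the path, by 0.4 kcal/mol, which counts as about the same. For the step as a whole it gives a -49.5 kcal/mol reaction energy in electronic energy between the minima at the two ends of the path at M06-2X/def2-TZVP//B3LYP-D3(BJ)/def2-SVP in the gas phase.

B: And the remaining one?

A: The calculation gives a barrier of 16.1 kcal/mol in electronic energy above the minimum at the reactant end of the path at ωB97M-V/def2-TZVP//B3LYP-D3(BJ)/def2-SVP in the gas phase, and for the step as a whole a -47.0 kcal/mol reaction energy in electronic energy between the minima at the two ends of the path at ωB97M-V/def2-TZVP//B3LYP-D3(BJ)/def2-SVP in the gas phase.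

B: What is the shift there?

A: By the calculation, going from B3LYP-D3(BJ)/def2-SVP to ωB97M-V/def2-TZVP//B3LYP-D3(BJ)/def2-SVP, in electronic energy in the gas phase, raises the barrier, counted from the minimum at the reactant end of the path, by 2.3 kcal/mol.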